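`C/[N:9]=[N+:7](\C)[N-:4]C.C[Se][CH:3]=[CH2:5]`

Which bonds have to be made and which broken between N9, N7, N4, C5 and C3 in `C/[N:9]=[N+:7](\C)[N-:4]C.C[Se][CH:3]=[CH2:5]>>C[Se][C@H:3]1[N:4](C)[N:7](C)[N:9](C)[CH2:5]1`?

The step drawn here, read from left to right, is a 1,3-dipolar cycloaddition of an azimine to an alkene.

Two bonds have to be made: N9-C5 and N4-C3. No bond breaks outright. N9-N7 drops to a single bond, and C5-C3 drops to a single bond.

What is the azimine? It is an open chain of three nitrogen atoms, N9, N7 and N4, with N7 in the middle. N9 is joined to N7 by a double bond, and N7 to N4 by a single bond. N7 carries the formal positive charge and N4 the formal negative charge, while N9 carries none. Each of the three nitrogens bears one methyl group, and none bears hydrogen.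

What is the alkene? It is methyl vinyl selenide. C3 and C5 are joined by the double bond. C3 bears one hydrogen and the selenium atom, which carries a methyl group of its own. C5 is the methylene end, with two hydrogens.

Which end of the chain meets which end of the alkene? N9, the uncharged terminal nitrogen, meets C5, the methylene end. N4, the negatively charged terminal nitrogen, meets C3, the carbon with selenium.

What is new in the product? A saturated ring of five atoms, closed by the new bonds N9-C5 and N4-C3, holds three nitrogens in a row and two carbons. No formal charge remains on it. Each nitrogen keeps its methyl group and now has three neighbours. C3 keeps its selenium and is a stereocentre as drawn, and C5 is a ring methylene.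

Geometries from B3LYP-D3(BJ)/def2-SVP; on them electronic energies in the gas phase, barriers from the separated molecules. This step's barrier reads 13.1 kcal/mol at B3LYP-D3(BJ)/def2-SVP and 18.1 kcal/mol at B3LYP-D3(BJ)/def2-TZVP, a move by +5.0 kcal/mol. Over 162 steps of the class, computed alike, that change has a median of +6.4 kcal/mol; its middle eight tenths run from +4.5 kcal/mol to +7.8 kcal/mol: this step lies inside that span. A next step of this class computed alike: its barrier at B3LYP-D3(BJ)/def2-SVP plus the class's median, give or take 1.9 kcal/mol, is what to expect at B3LYP-D3(BJ)/def2-TZVP: it held in eight of ten or more of these steps. For this step the sum is 19.5 kcal/mol and the barrier at B3LYP-D3(BJ)/def2-TZVP 18.1 kcal/mol: 1.4 kcal/mol apart, within the allowance; taken as it is, the barrier at B3LYP-D3(BJ)/def2-SVP misses that at B3LYP-D3(BJ)/def2-TZVP by 5.0 kcal/mol; this step is one of the 162 steps counted.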